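`[Rh+2:5]<-1<-2<-3<-4([O:1]C(=[O:4])C(C)(C)C)(<-[cH]5[cH]1[cH]2[cH]3[cH-]45)<-[n:2]1c(O)c(c(-c2cccc([N+]([O-])=O)c2)cc1-c1c(ccc[cH:3]1)O)C#N`

Start with the organic partner, a pyridine ring that sits on Rh5 through N2. Here is the whole step. `[Rh+2:5]<-1<-2<-3<-4([O:1]C(=[O:4])C(C)(C)C)(<-[cH]5[cH]1[cH]2[cH]3[cH-]45)<-[n:2]1c(O)c(c(-c2cccc([N+]([O-])=O)c2)cc1-c1c(ccc[cH:3]1)O)C#N>>[Rh+2:5]<-1<-2<-3<-4<-5(<-[O:1]=C(C(C)(C)C)[OH:4])(<-[cH]6[cH]1[cH]2[cH-]4[cH]36)[c:3]1cccc(c1-c1cc(c(c([n:2]51)O)C#N)-c1cccc(c1)[N+](=O)[O-])O` Around that ring you find a hydroxyl group, a cyano group and a nitrophenyl ring, and beside N2 a hydroxyphenyl ring whose carbon C3 carries H3. What else sits on the metal? In the starting complex Rh5 carries cyclopentadienyl and pivalate. The pivalate holds on through O1 alone. Behind both geometries and energies stands OrbMol v2 (a neural network potential). Which atoms move? By the drawing, Rh5-C3 and H3-O4 form, and C3-H3 breaks. What happens here is a carbon-hydrogen cleavage at rhodium in which a bound carboxylate takes the hydrogen. Does C3 touch the metal before all this begins? Though it is not drawn, at the start C3 is in contact with Rh5. And what charge does the system bear? The complex holds one positive charge in all, with no counterion.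

Now walk along the path, and watch the metal first. Rh5-C3 is 2.55 Å at the outset, 2.22 Å at the top and 2.02 Å at the finish. Then follow H3 on its way from carbon to oxygen. C3-H3 is 1.09 Å at the outset and 1.27 Å at the top, and H3-O4 goes from 1.41 Å at the top to 0.98 Å at the finish. The angle C3-H3-O4 measures 160° at the top. What do the atoms that stay on Rh5 do meanwhile? Rh5-N2 passes from 2.09 Å through 2.10 Å at the top to 2.09 Å, and Rh5-O1 reads 2.06 Å at the top, against 2.02 Å at the outset and 2.13 Å at the finish. Two angles at the metal place C3 among its neighbours. At the top the angle O1-Rh5-C3 comes to 102°, and at the top the angle N2-Rh5-C3 is 77°, at the finish 79°. At the finish you can trace a five-membered ring through Rh5, N2, two further carbons and C3, and pivalic acid stays on the metal through O1.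

Now the energies. OrbMol v2 approximates ωB97M-V/def2-TZVPD, and a small network taught at that level on similar steps corrected its electronic energies. Zero-point energy is not part of the electronic energies, and a hydrogen moves in this step. Gas-phase electronic energy is meant, measured from the starting minimum. The path crosses a saddle point 4.0 kcal/mol above the start. The barrier belongs to one initial conformer. Where does that count begin? The barrier starts from the form with one free carboxylate arm, not from the chelate. And the end of the road? Counted from the start, the final form is 17.6 kcal/mol lower. Just this step of the cycle was calculated.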